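`C[C:5](C)(C)[O:8][CH2:2][NH:7]N`

In the reactant, C5 is the central carbon of a tert-butyl group and is bonded to O8. O8 is bonded in turn to the methylene carbon C2, and C2 carries N7, which bears one hydrogen and an amino group. The step as drawn is `C[C:5](C)(C)[O:8][CH2:2][NH:7]N>>C[C:5](C)(C)[NH:7]N.[O:8]=[CH2:2]`. Across the arrow, the tert-butyl group stands on the nitrogen of `C[C:5](C)(C)[NH:7]N`, while C2 and O8 leave as `[CH2:2]=[O:8]`. C5-N7 forms, C5-O8 breaks and C2-N7 breaks, while C2-O8 rises to a double bond. The reacting atoms C5, O8, C2 and N7 make up a ring of four atoms at the transition state.

From these structures the forecaster pictured a path with strong ion-pair character. It reasoned that the three methyl groups on C5 would stabilise a large positive charge there. It expected C5-O8 to loosen first. The forecaster thought that N7 with its amino group would be a good internal nucleophile. It expected N7 to capture C5 once C5-O8 had lengthened. Only then should C2-N7 weaken, as O8 pushed its electrons into C2. The forecaster concluded that C5-N7 would be built before C2-N7 broke. It expected two recognisable stages, an alkyl transfer and then an extrusion of formaldehyde. The transition state should be late, since the cleavage at O8 and the new contact at N7 would both have come a long way while the extrusion would have hardly started. The forecaster reasoned that the barrier would owe its height to charge separating within a neutral molecule and to the tight four-centre geometry, and that tertiary cation character would soften it.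

Each of these points can now be put to the calculation. Barriers are counted from the minimum at the reactant end of the path; unless something else is named they are given in electronic energy, in the gas phase, at B3LYP-D3(BJ)/def2-SVP. The bond orders are of Wiberg's kind, in the IAO basis.

The account opens with the stretch of the path in which the bonds change. Three distances deserve attention there: C5-N7, C5-O8 and C2-N7. 2% into the stretch of the path in which the bonds change, the electronic energy at B3LYP-D3(BJ)/def2-SVP in the gas phase stands at 39.8 kcal/mol above the minimum at the reactant end of the path; C5-N7 is 2.60 Å long (bond order 0.03), C5-O8 is 1.78 Å long (0.75), C2-N7 is 1.44 Å long (1.00).

Where does the transition state lie along this stretch? The transition state lies at 28% of the stretch of the path in which the bonds change. For the molecule at this saddle point, 28% into the stretch of the path in which the bonds change, the electronic energy at B3LYP-D3(BJ)/def2-SVP in the gas phase stands at 64.2 kcal/mol above the minimum at the reactant end of the path; C5-N7 is 2.35 Å long (bond order 0.29), C5-O8 is 2.36 Å long (0.30), C2-N7 is 1.49 Å long (0.90). The blind forecast that the transition state would be late does not hold: judged by how far the bond changes have come, the transition state is early.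

How high is the saddle point? The climb comes out as a barrier of 64.2 kcal/mol in electronic energy above the minimum at the reactant end of the path at B3LYP-D3(BJ)/def2-SVP in the gas phase. A second method gives a barrier of 71.0 kcal/mol in electronic energy above the minimum at the reactant end of the path at ωB97M-V/def2-TZVP//B3LYP-D3(BJ)/def2-SVP in the gas phase. For the climb itself, the blind forecast of 48.0 kcal/mol for the barrier in electronic energy above the minimum at the reactant end of the path at B3LYP-D3(BJ)/def2-SVP in the gas phase lies 16.2 kcal/mol under the calculated value.

In what sequence do the bonds change along the stretch? Along the path C5-O8 changes before C5-N7, and along the path C5-O8 changes before C2-N7. The place of each bond's own change gives the spacing. C5-O8 is half changed at 19% of the stretch of the path in which the bonds change; C5-N7 is half changed at 40% of that stretch; C2-N7 is half changed at 73% of that stretch. As for the pair C5-N7 and C2-N7, the blind forecast that C5-N7 would change before C2-N7 along the path holds: along the path C2-N7 lags behind C5-N7. The forecast that the path would run in two stages does not hold: the path has a single stage.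

The next point to look at concerns C2-N7, one of the bonds that link the two product fragments in the reactant. 51% into the stretch of the path in which the bonds change, the electronic energy at B3LYP-D3(BJ)/def2-SVP in the gas phase stands at 49.1 kcal/mol above the minimum at the reactant end of the path; C5-N7 is 1.93 Å long (bond order 0.67), C5-O8 is 2.63 Å long (0.03), C2-N7 is 1.57 Å long (0.75). At 51% of that stretch the path is not yet at its end: the energy there lies 41.2 kcal/mol above the minimum at the product end of the path. The calculation gives a 7.9 kcal/mol reaction energy in electronic energy between the minima at the two ends of the path at B3LYP-D3(BJ)/def2-SVP in the gas phase.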